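`CC(C)[C:4]1=[CH:2][C@@H:8]2[CH2:5][CH2:1][C@H:7]1[C:6](C#N)=[C:10]2C#N`

Which bonds change, and between which labelled atoms, in this step? As drawn, C4 carries an isopropyl group, C6 and C10 each carry a cyano group, C2 carries one hydrogen, and the bridgeheads C7 and C8 each carry one hydrogen and stand next to these carbons: `CC(C)[C:4]1=[CH:2][C@@H:8]2[CH2:5][CH2:1][C@H:7]1[C:6](C#N)=[C:10]2C#N>>CC(C)[c:4]1[cH:2][cH:8][c:10](C#N)[c:6](C#N)[cH:7]1.[CH2:5]=[CH2:1]`. As drawn, from left to right, this step is a retro-Diels-Alder loss of an alkene from a bicyclooctadiene to an arene. The reactant has three bridges between C7 and C8. The bridge of C2 and C4 holds a double bond, the bridge of C6 and C10 holds a double bond, and the bridge of C1 and C5 consists of two methylene groups joined by a single bond. Two bonds break: C8-C5 and C7-C1. Each of them joins a bridgehead to a methylene carbon. C1-C5 rises to a double bond, and these two carbons leave as ethene. C7, C4, C2, C8, C10 and C6 make up the six-membered ring of the arene. C8-C2, C8-C10, C4-C7 and C7-C6, drawn single in the reactant, gain double-bond character in that ring. C2-C4 and C6-C10, drawn double in the reactant, lose double-bond character there. In the arene, the isopropyl group on C4 stands para to the cyano group on C10 and meta to the cyano group on C6. Both bridgeheads are stereocentres as drawn, and the arene has none. Barriers are heights above the reactant at its lowest located minimum; all barriers rest on electronic energies from B3LYP-D3(BJ)/def2-SVP; no structure was relaxed in a solvent model: each such model acts on the gas-phase geometries as they are. For this step a barrier of 31.4 kcal/mol in the gas phase stands beside one of 30.1 kcal/mol in a conductor-like polarizable continuum model of acetonitrile; the shift with the change of medium is -1.3 kcal/mol. Among the steps counted for the class, 158 in all, eight of ten shifts lie from -1.2 kcal/mol to -0.1 kcal/mol, around a median of -0.7 kcal/mol; this step, itself counted, lies below that span. Turning to a further step of this class, the estimate of the barrier in the conductor-like model of acetonitrile is the value in the gas phase less 0.7 kcal/mol; the margin on that is 0.6 kcal/mol (so far does the span reach from its median); the margin is on the shift alone, not on how true the continuum model is; at 0.6 kcal/mol the margin is over half of the median's 0.7 kcal/mol: the rule says which way the barrier shifts rather than how far. This step's barrier by the rule is 31.4 kcal/mol less 0.7 kcal/mol, which is 30.7 kcal/mol; the calculation in the conductor-like model of acetonitrile gives 30.1 kcal/mol, a distance of 0.6 kcal/mol, inside the margin; the barrier in the gas phase, left as it is, lies 1.3 kcal/mol from the value computed in the conductor-like model of acetonitrile; a step past the span's end nearer the median may still be inside the margin, which goes by the longer side.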